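Which bonds have to be made and broken, and between which named atoms, in `C[N+:9](C)([O-:8])[CH2:7][CH2:5]C=O>>C[N:9](C)[OH:8].O=C[CH:5]=[CH2:7]`? The step drawn here, read from left to right, is a Cope elimination.

The bond to be made is H5-O8, and the two bonds to be broken are H5-C5 and C7-N9; in the same step, C5-C7 rises to a double bond. The reactant is a single neutral molecule, the amine oxide `C[N+:9](C)([O-:8])[CH2:7][CH2:5]C=O`. N9 bears four substituents: two methyl groups, O8 and the methylene carbon C7. As drawn, N9 carries a formal positive charge and O8 a formal negative charge. O8 is bonded to N9 alone and bears no hydrogen. C7 is bonded to N9 and to C5. C5 is a second methylene carbon, and it bears H5, one further hydrogen and the formyl group. H5 therefore stands on the carbon directly attached to the formyl group, and N9 stands on the neighbouring carbon, C7. Counted along the chain through N9, C7 and C5, four bonds separate O8 from H5. The two methyl groups, the nitrogen-oxygen bond and the carbon-oxygen double bond of the aldehyde are drawn unchanged on both sides.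

Two molecules result. One is dimethylhydroxylamine, `C[N:9](C)[OH:8]`, in which the formal charges are gone and O8 bears the former H5 as a new hydroxyl hydrogen. The other is acrolein, `[CH2:7]=[CH:5]C=O`, whose new double bond joins C5, now bearing the formyl group and one hydrogen, to C7, now bearing two hydrogens.

Both barriers count from the reactant at its lowest located minimum, at B3LYP-D3(BJ)/def2-SVP in the gas phase, with geometries and harmonic frequencies of that level; in this class one molecule passes through the saddle point. Added here is the change in zero-point energy, the energy that a molecule's vibrations keep even at absolute zero. A correction of -2.5 kcal/mol leads from 6.1 kcal/mol in electronic energy to 3.6 kcal/mol with zero-point energy. Four in five of 63 counted reactions of the class show a correction from -4.8 kcal/mol to -3.5 kcal/mol, median -4.3 kcal/mol. Taking 4.3 kcal/mol off the electronic barrier of each of these reactions gave the one with zero-point energy to within 0.8 kcal/mol in at least four cases in five: the margin to keep. What the median correction gives here, 1.8 kcal/mol, misses the computed 3.6 kcal/mol by 1.8 kcal/mol: outside the margin.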